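`CC(O)[NH:1][O:6][CH2:7]O`

Student: How high is the barrier when C7 shifts from O6 to N1 in `CC(O)[NH:1][O:6][CH2:7]O`, and what does the saddle point look like?

Tutor: Let us begin with somebody who saw only the drawn structures and had to commit to an answer. The forecaster pictured C7 bridging the nitrogen-oxygen bond at the transition state. It reasoned that the migrating carbon would carry positive character, since the nitrogen lone pair would have to attack while the oxygen departs. The forecaster thought that the hydroxyl group on C7 could feed into that charge and should ease the barrier somewhat. The forecaster judged the product a poor one, since it separates charge and would trade a carbon-oxygen bond for a weaker carbon-nitrogen bond. The forecaster concluded that the transition state should therefore be late. It expected the breaking bond to be stretched beyond the length of the forming one. A shift through a ring this small, with charge separation only partly compensated, should in the forecaster's view cost a great deal of energy.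

Now read the structures yourself. The labelled reaction is `CC(O)[NH:1][O:6][CH2:7]O>>C[C@H](O)[N@@H+:1]([O-:6])[CH2:7]O`. In the reactant, O6 stands between N1 and C7. In the product, C7 is bonded to N1, N1 carries a formal positive charge and O6 a formal negative one. Two bonds change: C7-N1 forms and C7-O6 breaks. The three reacting atoms make a ring of three atoms at the saddle point, and the product side is one molecule.

What does that ring look like? For the geometry, the calculation gives lengths of 1.95 Å for C7-N1 and 2.00 Å for C7-O6 at the transition state. Lengths alone do not tell you what share of its change each bond has made, and for that we need bond orders; the charges are IAO charges and the bond orders are of Wiberg's kind, in the IAO basis, at B3LYP-D3(BJ)/def2-SVP on the data set's geometries. The calculation gives a C7-N1 bond order of 0.38 at the transition state and a C7-O6 bond order of 0.32. On how far each has come: C7-N1 has made 41% of its change in bond order, and C7-O6 has made 70% of its change in bond order. For the pair as a whole, the two forming and breaking bonds have made 56% of their change in bond order on average. The charges the calculation gives in the ring are -0.17 e on N1, 0.16 e on C7 and -0.62 e on O6.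

With the geometry in hand, we can ask about energies, and a convention is needed: what follows is electronic energy at B3LYP-D3/TZVP in the gas phase wherever nothing else is named, with each barrier counted from the reactant as the data set optimised it on its own. The energies are the RGD1 data set's own, at B3LYP-D3/TZVP; the set assigned the saddle point to this reaction with a trained classifier and reports no path followed from it at a DFT level; bond orders and charges are ours, at B3LYP-D3(BJ)/def2-SVP on the data set's geometries. For the forward step the calculation gives a barrier of 64.8 kcal/mol in electronic energy at B3LYP-D3/TZVP in the gas phase (above the reactant as the data set optimised it on its own). Between the two sides it gives a reaction energy of 8.5 kcal/mol in electronic energy at B3LYP-D3/TZVP in the gas phase (between the molecules of the two sides, each as the data set optimised it on its own). For the way back it gives a reverse barrier of 56.3 kcal/mol in electronic energy at B3LYP-D3/TZVP in the gas phase (above the product as the data set optimised it on its own).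

Now we can go through the guesses one at a time. On the forming bond, the blind forecast of 1.90 Å for C7-N1 at the transition state came out 0.05 Å too short, which counts as a hit. On the breaking bond, the forecast of 2.05 Å for C7-O6 came out 0.05 Å too long, which counts as a hit. On the position of the saddle point, the blind forecast that the transition state would be late does not hold: the saddle point is central. On the energy, the blind forecast of 58.0 kcal/mol for the barrier in electronic energy at B3LYP-D3/TZVP in the gas phase (above the reactant as the data set optimised it on its own) came out 6.8 kcal/mol too low.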